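Start with the drawing, `C[Si](C)(C)[C:7]([CH2:9][O:8][CH:3]=[CH2:6])=[CH2:5]`, the trimethylsilyl member. The trimethylsilyl group sits directly on C7. C7 is the middle carbon of a three-carbon unit: on one side it carries C5, a bare methylene end held by a double bond, and on the other C9, a methylene linked by a single bond to O8. O8 in turn carries C3, and C3 is double-bonded to C6, a second methylene end. Read along the backbone, the molecule is a chain of six atoms, C6, C3, O8, C9, C7, C5, with a double bond at each end.

The other three compounds share this chain atom for atom, and only the group on C7 changes. They are the fluoro member, `[CH2:6]=[CH:3][O:8][CH2:9][C:7](=[CH2:5])F`, the methoxycarbonyl member, `[CH2:6]=[CH:3][O:8][CH2:9][C:7](=[CH2:5])C(=O)OC`, and the methyl member, `[CH2:6]=[CH:3][O:8][CH2:9][C:7](=[CH2:5])C`. Sorted by the atom that touches C7, they fall into three lots: silicon in the trimethylsilyl member, fluorine in the fluoro member, carbon in the methoxycarbonyl and methyl members. Only the methoxycarbonyl group brings a double bond of its own, a carbon-oxygen one on the carbon joined to C7.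

Now the change itself, as drawn for the trimethylsilyl member: `C[Si](C)(C)[C:7]([CH2:9][O:8][CH:3]=[CH2:6])=[CH2:5]>>C[Si](C)(C)[C:7](=[CH2:9])[CH2:5][CH2:6][CH:3]=[O:8]`. The two ends of the chain meet and C6-C5 forms. O8-C9 breaks. Those are the only bonds made or lost outright, one of each. In the same step, C3-O8 rises to a double bond and C9-C7 rises to a double bond, and C6-C3 drops to a single bond and C7-C5 drops to a single bond. The reacting atoms form a ring of six atoms at the transition state in each of the four members. The product is an open chain again, with an aldehyde at C3 and the varied group on a carbon now double-bonded to C9. So the group on C7 never sits on a bond that forms or breaks, but it stands next to both: C7 is bonded to C5, one end of the new bond, and to C9, one end of the bond that breaks.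

That leaves plain questions for anyone planning to make one of these. How high is the climb for each group on C7? Which quantity changes from one member to the next along with it? Is it the energy of the overall change, the length of a bond at the transition state, or how far a bond has come there?

Energies next: the level is ωB97M-V/def2-TZVP//B3LYP-D3(BJ)/def2-SVP in the gas phase and the energies are given in electronic energy, unless something else is named; a barrier is counted from the reactant at its lowest located minimum. With silicon and fluorine on C7, the barrier in electronic energy above the reactant at its lowest located minimum at ωB97M-V/def2-TZVP//B3LYP-D3(BJ)/def2-SVP in the gas phase for the trimethylsilyl member, 33.4 kcal/mol, is lower than that for the fluoro member, 34.8 kcal/mol. With carbon on C7, the barrier in electronic energy above the reactant at its lowest located minimum at ωB97M-V/def2-TZVP//B3LYP-D3(BJ)/def2-SVP in the gas phase for the methyl member, 34.1 kcal/mol, is higher than that for the methoxycarbonyl member, 29.7 kcal/mol. Over all four compounds the barriers span a range of 5.1 kcal/mol between the lowest and the highest value of the barrier in electronic energy above the reactant at its lowest located minimum at ωB97M-V/def2-TZVP//B3LYP-D3(BJ)/def2-SVP in the gas phase in the series. A second figure for the same four compounds is a range of 3.9 kcal/mol between the lowest and the highest value of the barrier in electronic energy above the reactant at its lowest located minimum at B3LYP-D3(BJ)/def2-SVP in the gas phase in the series.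

The overall change comes next, from the open chain of the reactant to the open chain of the product. In rising order of the reaction energy in electronic energy between the separate, relaxed molecules of the two sides at ωB97M-V/def2-TZVP//B3LYP-D3(BJ)/def2-SVP in the gas phase: the fluoro member, -19.6 kcal/mol; the methoxycarbonyl member, -18.2 kcal/mol; the methyl member, -17.0 kcal/mol; the trimethylsilyl member, -15.4 kcal/mol. Does the reaction energy go along with the barrier here? Among the four members, in two of the four pairs that differ in both, the lower barrier in electronic energy above the reactant at its lowest located minimum at ωB97M-V/def2-TZVP//B3LYP-D3(BJ)/def2-SVP in the gas phase goes with the lower reaction energy between the separate, relaxed molecules of the two sides, in the other two with the higher: the two do not go one way together. Now to the transition state itself.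

Bond orders are Wiberg bond orders in the IAO basis, at B3LYP-D3(BJ)/def2-SVP. How long is the new bond at that point? In rising order of the length of C6-C5 at the transition state: the methoxycarbonyl member, 2.22 Å; the fluoro member, 2.34 Å, and the methyl member, 2.34 Å, and the trimethylsilyl member, 2.34 Å, about the same. And the bond that breaks? In rising order of the length of O8-C9 at the transition state: the methoxycarbonyl member, 1.81 Å; the fluoro member, 1.90 Å, and the methyl member, 1.92 Å, and the trimethylsilyl member, 1.92 Å, about the same.

Distances are one measure and bond orders another. How much of its change has the breaking bond made? In rising order of the share of its change in bond order that O8-C9 has made at the transition state: the methoxycarbonyl member, 45%; the fluoro member, 52%, and the trimethylsilyl member, 52%, and the methyl member, 53%, about the same. And the new bond, member by member? C6-C5 has made 32% of its change in bond order at the transition state of the trimethylsilyl member, and C6-C5 has made 32% of its change in bond order at the transition state of the fluoro member. In the two compounds with carbon on C7, C6-C5 has made 37% of its change in bond order at the transition state of the methoxycarbonyl member, and C6-C5 has made 32% of its change in bond order at the transition state of the methyl member.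

Within the trimethylsilyl, fluoro and methyl members, which of the two bonds has come further? At the transition state of the trimethylsilyl member, C6-C5 is less advanced than O8-C9. In the same way, at the transition state of the fluoro member, C6-C5 is less advanced than O8-C9, and at the transition state of the methyl member, O8-C9 is further along than C6-C5. For the place of the saddle point on the path, the transition state is central in all four members.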